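Let us start with what the forecaster could see and what it could not. It had the two drawn molecules, the product, the list of bonds that change, and the method to be used. It had no number of any kind. We put the same thing on the board: `C[C:3](O)=[O:8].C[C:4](=O)[NH2:2]>>C[C:3](O)([O:8][C:4](C)=O)[NH2:2]`. To fix our names, partner A is `C[C:3](=[O:8])O`, which bears C3 and O8, and partner B is `C[C:4]([NH2:2])=O`, which bears N2 and C4.

From the drawing alone we read the bookkeeping. C3-N2 forms, O8-C4 forms, and C4-N2 breaks. C3-O8 drops to a single bond. The atoms C3, O8, C4 and N2 close a ring of four atoms at the transition state, and the amino group moves from one carbon to the other.

Now the forecaster's argument. The forecaster reasoned that a four-centre exchange between two closed-shell molecules should be costly. It expected poor overlap of the lone pairs with the two carbonyl groups, and it thought that N2 would have to give up its conjugation with C4 on the way to C3. The forecaster judged that the hydroxyl group on C3 could help somewhat as N2 arrives. The methyl groups were expected to stay bystanders. The forecaster concluded that the barrier should be set by the cost of the ring against this assistance. The forecaster assumed that the step would run uphill, so it expected a transition state like the product. For the geometry, the forecaster thought that N2 would still be tied to C4, so it expected the new bond to C3 to be the longer of the two forming bonds. The oxygen-carbon contact was expected to be the shorter and further developed one.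

Then we turn to the saddle point itself. The calculation gives lengths of 1.63 Å for C3-N2 and 1.88 Å for O8-C4 and 1.62 Å for C4-N2 at the transition state. For scale we note C3-N2 at 1.44 Å at the product end of the path and O8-C4 at 1.33 Å. Before we talk about how much bonding is there, a word on definitions: charges are IAO charges and bond orders are Wiberg bond orders in the IAO basis. On the two new bonds, the bond order of C3-N2 at the transition state, 0.71, is larger than that of O8-C4, 0.37. So the forecaster's guess that O8-C4 would be the shorter and further developed new bond does not hold. On the whole set, the three forming and breaking bonds have made 48% of their change in bond order on average at the transition state. We also ask which way the electrons go, and the calculation finds that partner B has given up 0.24 e of charge at the transition state.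

How high is the climb? Here we need a convention: energies are given in electronic energy at B3LYP-D3(BJ)/def2-SVP in the gas phase, unless something else is named, and a barrier is counted from the separated molecules. Splitting the climb into its parts, the calculation finds that the 28.8 kcal/mol of electronic energy to distort partner A, the 27.0 kcal/mol of electronic energy to distort partner B and the electronic interaction energy of -14.7 kcal/mol between them add up to the barrier of 41.1 kcal/mol in electronic energy above the separated molecules at B3LYP-D3(BJ)/def2-SVP in the gas phase.

Now we go down the board guess by guess. On the height: the blind forecast of 47.0 kcal/mol for the barrier in electronic energy above the separated molecules at B3LYP-D3(BJ)/def2-SVP in the gas phase came out 5.9 kcal/mol too high. On where the saddle point sits along the path: the blind forecast that the transition state would be late does not hold: the saddle point is central. On the carbon-nitrogen contact: the blind forecast of 1.95 Å for C3-N2 at the transition state came out 0.32 Å too long. On the oxygen-carbon contact: the forecast of 1.85 Å for O8-C4 came out 0.03 Å too short, which counts as a hit.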